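One bond has to be made and none has to be broken outright in `C[N+:9](=[CH2:6])[C-:2](C#N)[C:5](C1CCC1)=[O:1]>>C[N:9]1[CH2:6][O:1][C:5](C2CCC2)=[C:2]1C#N`: C6-O1 forms. The rest is a reshuffling of double bonds, the sort of bookkeeping anyone does with a pencil. C5-O1 drops to a single bond, N9-C6 drops to a single bond, and C2-C5 rises to a double bond. The carbonyl oxygen O1 ends up bonded to the methylene carbon C6, and the drawn product carries a five-membered ring of N9, C6, O1, C5 and C2. The cyano group stays on C2, the cyclobutyl ring stays on C5 and the methyl group stays on N9. The formal charges on N9 and C2 in the drawn reactant are gone in the product. As drawn, from left to right, this step is a ring closure of an acyl azomethine ylide to a 4-oxazoline.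

The saddle point and the minima on both sides were optimised at B3LYP-D3(BJ)/def2-SVP in gas phase, and every other level here is a single point on those structures. Someone planning a route wants to ask two things. How high is the barrier to closing this ring, and how much does the figure depend on the level chosen? Does the energy of the product against the reactant keep its sign at each level? One convention comes first: energies are given in electronic energy at B3LYP-D3(BJ)/def2-SVP in the gas phase, unless something else is named, and a barrier is counted from the reactant at its lowest located minimum.

Start with the geometry's own number: the calculation finds a barrier in electronic energy above the reactant at its lowest located minimum at B3LYP-D3(BJ)/def2-SVP in the gas phase that comes to 11.4 kcal/mol. The first single point on those structures returns a barrier in electronic energy above the reactant at its lowest located minimum at B3LYP/def2-SVP//B3LYP-D3(BJ)/def2-SVP in the gas phase that comes to 12.2 kcal/mol. Next comes a barrier in electronic energy above the reactant at its lowest located minimum at PBE0-D3(BJ)/def2-SVP//B3LYP-D3(BJ)/def2-SVP in the gas phase that comes to 10.6 kcal/mol. The same structures then yield a barrier in electronic energy above the reactant at its lowest located minimum at PBE0-D3(BJ)/def2-TZVP//B3LYP-D3(BJ)/def2-SVP in the gas phase that comes to 9.8 kcal/mol. A further single point gives a barrier in electronic energy above the reactant at its lowest located minimum at M06-2X/def2-TZVP//B3LYP-D3(BJ)/def2-SVP in the gas phase that comes to 12.2 kcal/mol. The set closes with a barrier in electronic energy above the reactant at its lowest located minimum at ωB97X-D/6-311+G(d,p)//B3LYP-D3(BJ)/def2-SVP in the gas phase that comes to 9.8 kcal/mol.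

Now the reaction energies, with the ring-closed side set against the open side, in the same order. The geometry's own level has a reaction energy of -2.7 kcal/mol in electronic energy between the separate, relaxed molecules of the two sides at B3LYP-D3(BJ)/def2-SVP in the gas phase. The following pair of single points returns a reaction energy of -4.0 kcal/mol in electronic energy between the separate, relaxed molecules of the two sides at B3LYP/def2-SVP//B3LYP-D3(BJ)/def2-SVP in the gas phase and a reaction energy of -6.8 kcal/mol in electronic energy between the separate, relaxed molecules of the two sides at PBE0-D3(BJ)/def2-SVP//B3LYP-D3(BJ)/def2-SVP in the gas phase. After them stand a reaction energy of -7.1 kcal/mol in electronic energy between the separate, relaxed molecules of the two sides at PBE0-D3(BJ)/def2-TZVP//B3LYP-D3(BJ)/def2-SVP in the gas phase and a reaction energy of -7.1 kcal/mol in electronic energy between the separate, relaxed molecules of the two sides at M06-2X/def2-TZVP//B3LYP-D3(BJ)/def2-SVP in the gas phase. The remaining single point comes out at a reaction energy of -6.4 kcal/mol in electronic energy between the separate, relaxed molecules of the two sides at ωB97X-D/6-311+G(d,p)//B3LYP-D3(BJ)/def2-SVP in the gas phase.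

Back to the barrier: set against the geometry's own level, how far does each single point shift it? Taking them in the same order, in electronic energy in the gas phase, the change from B3LYP-D3(BJ)/def2-SVP to B3LYP/def2-SVP//B3LYP-D3(BJ)/def2-SVP moves the barrier, counted from the reactant at its lowest located minimum, by 0.8 kcal/mol, which counts as about the same. Next, in electronic energy in the gas phase, the change from B3LYP-D3(BJ)/def2-SVP to PBE0-D3(BJ)/def2-SVP//B3LYP-D3(BJ)/def2-SVP moves the barrier, counted from the reactant at its lowest located minimum, by 0.8 kcal/mol, which counts as about the same. Then, in electronic energy in the gas phase, the change from B3LYP-D3(BJ)/def2-SVP to PBE0-D3(BJ)/def2-TZVP//B3LYP-D3(BJ)/def2-SVP lowers the barrier, counted from the reactant at its lowest located minimum, by 1.6 kcal/mol. For the fourth single point, in electronic energy in the gas phase, the change from B3LYP-D3(BJ)/def2-SVP to M06-2X/def2-TZVP//B3LYP-D3(BJ)/def2-SVP moves the barrier, counted from the reactant at its lowest located minimum, by 0.8 kcal/mol, which counts as about the same. And for the fifth, in electronic energy in the gas phase, the change from B3LYP-D3(BJ)/def2-SVP to ωB97X-D/6-311+G(d,p)//B3LYP-D3(BJ)/def2-SVP lowers the barrier, counted from the reactant at its lowest located minimum, by 1.6 kcal/mol.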